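How high is the barrier of `CS/[CH:6]=[CH:5]/[CH:4]=[CH2:1].FC(F)[CH:2]=[O:7]>>CS[C@H:6]1[CH:5]=[CH:4][CH2:1][C@H:2](C(F)F)[O:7]1`, and what is its reaction energy, at each level of theory used on the optimised structures?

Two bonds have to be made: C1-C2 and C6-O7. C2-O7 drops to a single bond. C1-C4 drops to a single bond, and so does C5-C6. C4-C5 rises to a double bond. The step drawn here, read from left to right, is a hetero-Diels-Alder reaction of a diene with a heterodienophile. The methylthio group stands on C6 and the difluoromethyl group on C2. The drawn product is a six-membered ring made of O7, C2, C1, C4, C5 and C6, with C6 and C2 each bonded to O7.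

The saddle point and the minima on both sides were optimised at B3LYP-D3(BJ)/def2-SVP in gas phase. At the saddle point the reacting atoms form a ring of six atoms, and its shape is exo. Every other level is a single point on those structures. Two questions are open. How high is the barrier at each level? What reaction energy stands beside it?

Unless something else is named, barriers are counted from the separated molecules and given in electronic energy, in the gas phase, at B3LYP-D3(BJ)/def2-SVP. The structures' own level comes first, and the step has a 6.7 kcal/mol barrier at B3LYP-D3(BJ)/def2-SVP in the gas phase, in electronic energy, above the separated molecules. The two sides of the step differ by a -36.4 kcal/mol reaction energy at B3LYP-D3(BJ)/def2-SVP in the gas phase, in electronic energy, between the separate, relaxed molecules of the two sides.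

Of the single points, B3LYP/6-31G(d) comes next. What does it give for this saddle point? The calculation arrives at a 13.9 kcal/mol barrier at B3LYP/6-31G(d)//B3LYP-D3(BJ)/def2-SVP in the gas phase, in electronic energy, above the separated molecules. Beside it stands a -29.0 kcal/mol reaction energy at B3LYP/6-31G(d)//B3LYP-D3(BJ)/def2-SVP in the gas phase, in electronic energy, between the separate, relaxed molecules of the two sides. Going from B3LYP-D3(BJ)/def2-SVP to B3LYP/6-31G(d)//B3LYP-D3(BJ)/def2-SVP, in electronic energy in the gas phase, raises the barrier, counted from the separated molecules, by 7.2 kcal/mol.

Then comes PBE0-D3(BJ)/def2-SVP, a different functional with the basis set of the geometry. For the same saddle point this single point yields a 4.9 kcal/mol barrier at PBE0-D3(BJ)/def2-SVP//B3LYP-D3(BJ)/def2-SVP in the gas phase, in electronic energy, above the separated molecules. The two sides now differ by a -45.1 kcal/mol reaction energy at PBE0-D3(BJ)/def2-SVP//B3LYP-D3(BJ)/def2-SVP in the gas phase, in electronic energy, between the separate, relaxed molecules of the two sides. Going from B3LYP-D3(BJ)/def2-SVP to PBE0-D3(BJ)/def2-SVP//B3LYP-D3(BJ)/def2-SVP, in electronic energy in the gas phase, lowers the barrier, counted from the separated molecules, by 1.8 kcal/mol.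

One single point remains. What stands here for the step? The saddle point comes out with a 13.3 kcal/mol barrier at M06-2X/def2-TZVP//B3LYP-D3(BJ)/def2-SVP in the gas phase, in electronic energy, above the separated molecules. The step as a whole has a -36.5 kcal/mol reaction energy at M06-2X/def2-TZVP//B3LYP-D3(BJ)/def2-SVP in the gas phase, in electronic energy, between the separate, relaxed molecules of the two sides. Going from B3LYP-D3(BJ)/def2-SVP to M06-2X/def2-TZVP//B3LYP-D3(BJ)/def2-SVP, in electronic energy in the gas phase, raises the barrier, counted from the separated molecules, by 6.6 kcal/mol.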